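The bonds to be made and broken are read off the labels of `Fc1ccccc1[C:4]#[N+:5][S-:8].C/[CH:2]=[CH:7]\C=O>>C[C@@H:2]1[S:8][N:5]=[C:4](c2ccccc2F)[C@@H:7]1C=O`. Two bonds are new, C4-C7 and S8-C2, and no bond between labelled atoms is lost outright. C4-N5 is a triple bond on the left and a double bond on the right, and C7-C2 drops to a single bond. As drawn, from left to right, this step is a 1,3-dipolar cycloaddition of a nitrile sulfide to an alkene.

The nitrile sulfide `Fc1ccccc1[C:4]#[N+:5][S-:8]` offers a chain of three reacting atoms, C4, N5 and S8. C4 is triply bonded to N5, which carries a formal positive charge, and N5 is attached to S8, which carries a formal negative charge. The end of the chain at C4 bears a phenyl ring, and that ring has a fluorine on the carbon adjacent to the one attached to C4. The end of the chain at S8 bears no further group.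

The alkene `C/[CH:2]=[CH:7]\C=O` is an unsaturated aldehyde. Its two reacting atoms are C2 and C7, joined by a double bond. C2 bears a methyl group and a hydrogen; C7 bears a formyl group and a hydrogen. The methyl and formyl groups are drawn on the same side of that double bond.

The ends of the three-atom chain meet the two alkene carbons in one particular pairing: C4 joins C7, the carbon with the formyl group, and S8 joins C2, the carbon with the methyl group. Both new bonds belong to the same step.

The product `C[C@@H:2]1[S:8][N:5]=[C:4](c2ccccc2F)[C@@H:7]1C=O` is a five-membered ring of one sulfur, one nitrogen and three carbons, and it shows no formal charges. Going round this ring from sulfur, S8 is attached to N5, N5 is double-bonded to C4, C4 is attached to C7, C7 is attached to C2, and C2 closes back onto S8. The fluorophenyl group stays on C4, the formyl group stays on C7, and the methyl group stays on C2. C2 and C7 each keep their hydrogen and are drawn with a defined configuration in the product.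

Counted from the complex of the two partners, the energies are electronic, at B3LYP-D3(BJ)/def2-SVP in the gas phase; how far a bond has come is measured by the share made of its change in Wiberg bond order from end to end of the path. The step has a barrier of 12.9 kcal/mol and a reaction energy of -25.3 kcal/mol. The saddle point has C4-C7 at 2.33 Å (bond order 0.27) and S8-C2 at 2.51 Å (bond order 0.36). At the saddle point the two forming bonds have come 33% of their way on the mean; its class, 410 steps computed alike, has a median of 27%, with eight of ten from 22% to 32%: this step lies at the upper edge of that span, within a point of its end. Of these steps the half with a reaction energy of -33.6 kcal/mol or under has its saddle points at a median of 26%, the other half at 29%: in this class the bonds have come less far at the saddle points of the more downhill steps; this step is of the less downhill half. Three classes computed alike, in the order of their median reaction energies, each with that median and with the median of how far the bonds have come at its saddle points: this step's class, 410 steps: -33.6 kcal/mol, 27%; a [2+2] cycloaddition of two ketenes to a cyclobutane-1,3-dione, 68 steps: -27.8 kcal/mol, 39%; a [1,5]-sigmatropic shift of a silyl group around a cyclopentadiene ring, 152 steps: +1.4 kcal/mol, 51%. In this step's class the bonds have come within 5 points of the class's median in eight of ten or more of the steps: so much to allow for on a next step of the class; less far the more downhill that next step is. This step's reaction energy is better taken from ωB97M-V/def2-TZVP, which on the same geometries gives -37.9 kcal/mol. At ωB97M-V/def2-TZVP the median reaction energy for this step's class would be about -44 kcal/mol in place of -33.6 kcal/mol.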